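`c1ccc(Cc2cc[c:8]([N+:3]#[C-:9])cc2)cc1`

One bond has to be made and one has to be broken: C8-C9 forms and C8-N3 breaks. In the reactant `[C-:9]#[N+:3][c:8]1ccc(Cc2ccccc2)cc1`, the ring carbon C8 carries N3, and N3 carries the end carbon C9. In the product `[N:3]#[C:9][c:8]1ccc(Cc2ccccc2)cc1`, the same ring carbon carries C9, and N3 sits at the end of the chain. The second ring, joined through a methylene group, stays as drawn on both sides. As drawn, from left to right, this step is a rearrangement of an isocyanide to a nitrile.

The saddle point and the minima on both sides were optimised at B3LYP-D3(BJ)/def2-SVP in the gas phase, and every other level is a single point on those geometries. A chemist who makes molecules asks two plain questions here. How high is the barrier for moving the group from N3 to C9 attachment? And how far does that number differ from level to level?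

Energies are given in electronic energy at B3LYP-D3(BJ)/def2-SVP in the gas phase, unless something else is named, and a barrier is counted from the reactant at its lowest located minimum. For this step the calculation finds a barrier of 42.0 kcal/mol in electronic energy above the reactant at its lowest located minimum at B3LYP-D3(BJ)/def2-SVP in the gas phase. Take away the dispersion term and the calculation gives a barrier of 41.8 kcal/mol in electronic energy above the reactant at its lowest located minimum at B3LYP/def2-SVP//B3LYP-D3(BJ)/def2-SVP in the gas phase. Keep that term and change the basis set, and the result is a barrier of 39.2 kcal/mol in electronic energy above the reactant at its lowest located minimum at B3LYP-D3(BJ)/def2-TZVP//B3LYP-D3(BJ)/def2-SVP in the gas phase. Another functional on the basis set of the geometry gives a barrier of 41.1 kcal/mol in electronic energy above the reactant at its lowest located minimum at PBE0-D3(BJ)/def2-SVP//B3LYP-D3(BJ)/def2-SVP in the gas phase. Two levels remain, each with its own functional and basis set. One of them gives a barrier of 37.4 kcal/mol in electronic energy above the reactant at its lowest located minimum at M06-2X/6-311+G(d,p)//B3LYP-D3(BJ)/def2-SVP in the gas phase. The other gives a barrier of 38.9 kcal/mol in electronic energy above the reactant at its lowest located minimum at ωB97X-D/def2-TZVP//B3LYP-D3(BJ)/def2-SVP in the gas phase.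

Now the two ends of the step, taken in the same order. The level of the geometry has a reaction energy in electronic energy between the separate, relaxed molecules of the two sides at B3LYP-D3(BJ)/def2-SVP in the gas phase that comes to -19.4 kcal/mol. Taking away the dispersion term leaves a reaction energy in electronic energy between the separate, relaxed molecules of the two sides at B3LYP/def2-SVP//B3LYP-D3(BJ)/def2-SVP in the gas phase that comes to -19.6 kcal/mol. The other basis set gives a reaction energy in electronic energy between the separate, relaxed molecules of the two sides at B3LYP-D3(BJ)/def2-TZVP//B3LYP-D3(BJ)/def2-SVP in the gas phase that comes to -21.2 kcal/mol. The second functional gives a reaction energy in electronic energy between the separate, relaxed molecules of the two sides at PBE0-D3(BJ)/def2-SVP//B3LYP-D3(BJ)/def2-SVP in the gas phase that comes to -20.0 kcal/mol. Then comes a reaction energy in electronic energy between the separate, relaxed molecules of the two sides at M06-2X/6-311+G(d,p)//B3LYP-D3(BJ)/def2-SVP in the gas phase that comes to -20.0 kcal/mol. The last level gives a reaction energy in electronic energy between the separate, relaxed molecules of the two sides at ωB97X-D/def2-TZVP//B3LYP-D3(BJ)/def2-SVP in the gas phase that comes to -20.7 kcal/mol.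

Back to the barrier, with each level set beside the level of the geometry. What does the dispersion term do? At B3LYP-D3(BJ)/def2-SVP, in electronic energy, the D3(BJ) dispersion term moves the barrier, counted from the reactant at its lowest located minimum, by 0.2 kcal/mol, which counts as about the same. And the change of basis set? Going from B3LYP-D3(BJ)/def2-SVP to B3LYP-D3(BJ)/def2-TZVP//B3LYP-D3(BJ)/def2-SVP, in electronic energy in the gas phase, lowers the barrier, counted from the reactant at its lowest located minimum, by 2.8 kcal/mol. What about the second functional on the same basis set? Going from B3LYP-D3(BJ)/def2-SVP to PBE0-D3(BJ)/def2-SVP//B3LYP-D3(BJ)/def2-SVP, in electronic energy in the gas phase, moves the barrier, counted from the reactant at its lowest located minimum, by 0.9 kcal/mol, which counts as about the same. And the two remaining levels? Going from B3LYP-D3(BJ)/def2-SVP to M06-2X/6-311+G(d,p)//B3LYP-D3(BJ)/def2-SVP, in electronic energy in the gas phase, lowers the barrier, counted from the reactant at its lowest located minimum, by 4.7 kcal/mol. For the last of them, going from B3LYP-D3(BJ)/def2-SVP to ωB97X-D/def2-TZVP//B3LYP-D3(BJ)/def2-SVP, in electronic energy in the gas phase, lowers the barrier, counted from the reactant at its lowest located minimum, by 3.2 kcal/mol.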